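Look at what is drawn, and start with the atoms that react: `COC(=O)[CH:5]=[N+:8]=[N-:7].C[C:9]#[C:1]C>>COC(=O)[C@@H:5]1[N:8]=[N:7][C:1](C)=[C:9]1C`. C5 carries a hydrogen and the ester group and is double-bonded to N8. N8 stands between C5 and N7 and bears the positive formal charge, N7 the negative one. In the other partner, C9 and C1 are the two carbons of the triple bond, and each carries a methyl group.

What has to change? Two bonds form, C5-C9 and N7-C1, C5-N8 drops to a single bond, and C1-C9 drops from a triple to a double bond. In the product, C5, N8, N7, C1 and C9 make a ring of five atoms, with the ester group on C5 and a methyl group on each of C1 and C9. The step drawn here, read from left to right, is a 1,3-dipolar cycloaddition of a diazo compound to an alkyne.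

At the saddle point the reacting atoms form a ring of five atoms. The saddle point and the minima on both sides were optimised at B3LYP-D3(BJ)/def2-SVP, the geometry's own level, and every other level is a single point on those geometries. What is still open? How high is the barrier at each level, and how far does the number differ from one level to the next?

One convention comes ahead of any number: unless something else is named, an energy here is an electronic energy at B3LYP-D3(BJ)/def2-SVP in the gas phase and a barrier is counted from the separated molecules.

What does a change of level do? Start with the level that shares the basis set of the geometry: with B3LYP-D3(BJ)/def2-SVP as the reference, B3LYP/def2-SVP//B3LYP-D3(BJ)/def2-SVP gives a barrier, counted from the separated molecules, that is 7.4 kcal/mol higher, in electronic energy in the gas phase. Next, with B3LYP-D3(BJ)/def2-SVP as the reference, B3LYP-D3(BJ)/def2-TZVP//B3LYP-D3(BJ)/def2-SVP gives a barrier, counted from the separated molecules, that is 3.0 kcal/mol higher, in electronic energy in the gas phase. Then comes another functional on that same basis set: with B3LYP-D3(BJ)/def2-SVP as the reference, PBE0-D3(BJ)/def2-TZVP//B3LYP-D3(BJ)/def2-SVP gives a barrier, counted from the separated molecules, that is 2.1 kcal/mol higher, in electronic energy in the gas phase. And for the remaining level, with B3LYP-D3(BJ)/def2-SVP as the reference, ωB97X-D/6-311+G(d,p)//B3LYP-D3(BJ)/def2-SVP gives a barrier, counted from the separated molecules, that is 5.0 kcal/mol higher, in electronic energy in the gas phase.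

And the barriers themselves? With the saddle point and the minima on both sides kept as optimised at B3LYP-D3(BJ)/def2-SVP, the barrier in electronic energy above the separated molecules in the gas phase comes to 17.7 kcal/mol at B3LYP-D3(BJ)/def2-SVP, 25.1 kcal/mol at B3LYP/def2-SVP, 20.7 kcal/mol at B3LYP-D3(BJ)/def2-TZVP, 19.8 kcal/mol at PBE0-D3(BJ)/def2-TZVP and 22.7 kcal/mol at ωB97X-D/6-311+G(d,p).

Now the reaction energies, and you begin again at the geometry's own level, which has a reaction energy of -44.8 kcal/mol at B3LYP-D3(BJ)/def2-SVP in the gas phase, in electronic energy, between the separate, relaxed molecules of the two sides. Then, in the same order of levels, come a reaction energy of -37.8 kcal/mol at B3LYP/def2-SVP//B3LYP-D3(BJ)/def2-SVP in the gas phase, in electronic energy, between the separate, relaxed molecules of the two sides and a reaction energy of -39.7 kcal/mol at B3LYP-D3(BJ)/def2-TZVP//B3LYP-D3(BJ)/def2-SVP in the gas phase, in electronic energy, between the separate, relaxed molecules of the two sides. The remaining two levels give a reaction energy of -49.6 kcal/mol at PBE0-D3(BJ)/def2-TZVP//B3LYP-D3(BJ)/def2-SVP in the gas phase, in electronic energy, between the separate, relaxed molecules of the two sides and a reaction energy of -48.1 kcal/mol at ωB97X-D/6-311+G(d,p)//B3LYP-D3(BJ)/def2-SVP in the gas phase, in electronic energy, between the separate, relaxed molecules of the two sides.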